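Bonds to make and break in `C[C:6]1=[CH:1][CH:7]=[C:9](c2c(F)c(F)c(F)c(F)c2F)[CH2:2][S:8](=O)(=O)[CH2:3]1>>C[C:6](/[CH:1]=[CH:7]\[C:9](c1c(F)c(F)c(F)c(F)c1F)=[CH2:2])=[CH2:3].O=[S:8]=O`: C2-S8 and C3-S8 break, and no pair of atoms that stood apart in the reactant gets joined.

The step drawn here, read from left to right, is a cheletropic loss of sulfur dioxide from a 2,7-dihydrothiepine 1,1-dioxide to a hexa-1,3,5-triene whose middle double bond is cis along the chain.

The reactant is a ring of seven atoms, running S8, C2, C9, C7, C1, C6, C3 and back to S8. S8 carries two oxo oxygens and sits between the methylene carbons C2 and C3, so both breaking bonds start at the same atom. The rest of the ring is a diene: C7-C9 and C1-C6 are drawn double, linked by the single bond C7-C1. C9 bears the pentafluorophenyl group, C6 bears a methyl group, and C1 and C7 carry one hydrogen each. The two breaking bonds are therefore not alike as drawn: C2 hangs on the carbon with the pentafluorophenyl group, C3 on the carbon with the methyl group.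

On the product side, S8 keeps only its two oxygens and stands apart as sulfur dioxide. C2-C9 rises to a double bond, and C6-C3 rises to a double bond, leaving C2 and C3 as the methylene ends of an open chain of six carbons. C7-C1 rises to a double bond in the middle of that chain, while C9-C7 and C1-C6 each drop to a single bond.

The geometries come from B3LYP-D3(BJ)/def2-SVP; the barriers, electronic energies in the gas phase, count from the reactant at its lowest located minimum. +16.4 kcal/mol: by so much this step's barrier moves from B3LYP-D3(BJ)/def2-SVP, 21.9 kcal/mol, to ωB97M-V/def2-TZVP, 38.3 kcal/mol. Its class, 109 steps computed alike, has a median of +16.9 kcal/mol for that change, with eight of ten from +16.1 kcal/mol to +17.3 kcal/mol: this step lies inside that span. The barrier at B3LYP-D3(BJ)/def2-SVP with the class's median added came within 0.8 kcal/mol of the barrier at ωB97M-V/def2-TZVP in eight of ten or more of these steps: allow for as much on a next step of the class. Taken as it is, this step's barrier at B3LYP-D3(BJ)/def2-SVP misses the one at ωB97M-V/def2-TZVP by 16.4 kcal/mol; with the median added the sum reads 38.8 kcal/mol and misses by 0.5 kcal/mol: within the allowance. The 109 steps counted include this step.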